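Both reactions start from the same dipole, `[CH2:2]=[NH+:5][CH2-:4]`, which has only hydrogens on C2, C4 and N5. The alkene partner is `C[CH:1]=[CH2:9]` in the methyl member and `CC(C)O[CH:1]=[CH2:9]` in the isopropoxy member. The two partners differ in one group, and it sits on C1: a methyl group joined through carbon, or an isopropoxy group joined through oxygen. C9 is a bare methylene end in both.

The methyl reaction as drawn is `[CH2:2]=[NH+:5][CH2-:4].C[CH:1]=[CH2:9]>>C[C@H:1]1[CH2:4][NH:5][CH2:2][CH2:9]1`. Two bonds form, C2-C9 and C4-C1, and a ring of five atoms closes through N5. C2-N5 drops to a single bond, and C9-C1 drops to a single bond. The varied group thus stands directly on an atom that gains a bond, and one atom away from C9, which gains a bond as well. What does the swap on C1 do to the barrier? Does it reach both new bonds alike, or one of them alone?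

The barrier is the place to begin. Unless something else is named, barriers are counted from the separated molecules and given in electronic energy, in the gas phase, at ωB97M-V/def2-TZVP//B3LYP-D3(BJ)/def2-SVP. From the methyl member to the isopropoxy member the barrier in electronic energy above the separated molecules at ωB97M-V/def2-TZVP//B3LYP-D3(BJ)/def2-SVP in the gas phase goes up by 1.5 kcal/mol, from 1.5 kcal/mol to 3.0 kcal/mol.

Now the transition states, both exo. The bond orders are of Wiberg's kind, in the IAO basis and the charges are IAO charges, at B3LYP-D3(BJ)/def2-SVP. C4-C1 is the new bond on the changed atom and C2-C9 the new bond at the bare end: which has come further in each member? C2-C9 and C4-C1 are about equally far along at the transition state of the methyl member, and C2-C9 and C4-C1 are about equally far along at the transition state of the isopropoxy member. The two members are about the same in the share of its change in bond order that C2-C9 has made and the share of its change in bond order that C4-C1 has made, all at the transition state. And how far along the path does each saddle point sit? The transition state is early in both members.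

Where, then, does the swap show up among the reacting atoms? The atom that carries the group is the place to look. The charge on C1 at the transition state of the isopropoxy member, 0.03 e, is more positive than that at the transition state of the methyl member, -0.15 e. Its partner in the new bond is C4, at the end of the dipole: the charge on C4 at the transition state of the isopropoxy member, -0.34 e, is more negative than that at the transition state of the methyl member, -0.30 e. The other alkene carbon comes next: the charge on C9 at the transition state of the methyl member, -0.32 e, is more positive than that at the transition state of the isopropoxy member, -0.35 e. At the remaining end of the dipole, the optimised structures have C2 with a charge of -0.29 e at the transition state of the methyl member and C2 with a charge of -0.27 e at the transition state of the isopropoxy member.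

Where does the step end? Each member arrives at its saturated five-membered ring, with the group still on C1, and the reaction energy in electronic energy between the separate, relaxed molecules of the two sides at ωB97M-V/def2-TZVP//B3LYP-D3(BJ)/def2-SVP in the gas phase for the isopropoxy member, -70.6 kcal/mol, is higher than that for the methyl member, -72.0 kcal/mol.

The barrier has a second reading, at the level of the geometries: the barrier in electronic energy above the separated molecules at B3LYP-D3(BJ)/def2-SVP in the gas phase for the isopropoxy member, 1.0 kcal/mol, is higher than that for the methyl member, -0.7 kcal/mol.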